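Start with what the drawing can vouch for. In `CC[CH:6]=[N+:4]=[N-:5]` the carbon C6 carries an ethyl group and a hydrogen and is bonded to N4, and the terminal N5 carries no group at all. In `C[C:7]#[C:2]CC#N` the triple bond joins C7 and C2. C7 carries a methyl group and C2 a cyanomethyl group, with one saturated carbon between the triple bond and the cyano group. That leaves an open question: which end of one molecule meets which end of the other?

There are two answers. Path 1 is `CC[CH:6]=[N+:4]=[N-:5].C[C:7]#[C:2]CC#N>>CC[C@H:6]1[N:4]=[N:5][C:2](CC#N)=[C:7]1C`: C6-C7 forms and N5-C2 forms. Path 2 is `CC[CH:6]=[N+:4]=[N-:5].C[C:7]#[C:2]CC#N>>CC[C@H:6]1[N:4]=[N:5][C:7](C)=[C:2]1CC#N`: C6-C2 forms and N5-C7 forms. Each product holds a ring of five atoms. In `CC[C@H]1N=NC(CC#N)=C1C` the cyanomethyl group stands on the ring carbon bonded to nitrogen, and the methyl group stands next to the carbon with the ethyl group. In `CC[C@H]1N=NC(C)=C1CC#N` these two groups have traded places.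

What can be argued from the structures alone? The forecaster reasoned that the cyano group was insulated from the triple bond and would exert only an inductive pull. It judged that the two alkyne carbons would differ only weakly in electronic terms. It thought that the placing of groups at the forming bonds would decide the choice. The forecaster pictured path 2 bringing the ethyl and cyanomethyl chains together across a forming bond. It reasoned that path 1 would instead pair C6 with the methyl-bearing C7 and send C2 toward the unsubstituted N5. It thought that the inductive pull should also match C6 slightly better to C7. The forecaster expected that path 1 would have the lower barrier.

One convention comes before any figure: energies are given in electronic energy at ωB97M-V/def2-TZVP//B3LYP-D3(BJ)/def2-SVP in the gas phase and a barrier is counted from the separated molecules, unless something else is named. The blind forecast that path 1 would have the lower barrier does not hold: the barrier in electronic energy above the separated molecules at ωB97M-V/def2-TZVP//B3LYP-D3(BJ)/def2-SVP in the gas phase on path 1, 14.4 kcal/mol, and that on path 2, 13.6 kcal/mol, are about the same.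

How far apart are the two, exactly? The barrier in electronic energy above the separated molecules at ωB97M-V/def2-TZVP//B3LYP-D3(BJ)/def2-SVP in the gas phase of path 2 and that of path 1 lie 0.8 kcal/mol apart, which counts as about the same. Can a path be named from that gap? Path 2 and path 1 lie too close to name a winner.

Do the products tell the paths apart? The reaction energy in electronic energy between the separate, relaxed molecules of the two sides at ωB97M-V/def2-TZVP//B3LYP-D3(BJ)/def2-SVP in the gas phase on path 1, -60.6 kcal/mol, and that on path 2, -60.3 kcal/mol, are about the same.

Next come the transition states themselves, and a word on the measures used for them: the charges are IAO charges and the bond orders are of Wiberg's kind, in the IAO basis, at B3LYP-D3(BJ)/def2-SVP. On position along the path, the transition state is early in both paths. A broader check over the forming bonds and the dipole's atoms is also needed, and here the two paths are about the same in the mean share of their change in bond order that the two forming bonds have made, the charge on C6, the charge on N5 and the synchronicity, all at the transition state.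

The alkyne carbons remain to be looked at. Path 1 shows C2 with a charge of -0.10 e at the transition state of path 1, beside C7 with a charge of -0.06 e. Path 2 shows C2 with a charge of -0.11 e at the transition state of path 2, beside C7 with a charge of -0.05 e.

One last check: what do the barriers look like at the level used for the geometries? The barrier in electronic energy above the separated molecules at B3LYP-D3(BJ)/def2-SVP in the gas phase on path 1, 11.2 kcal/mol, and that on path 2, 10.2 kcal/mol, are about the same.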